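`[H]/N=[C:2]([O:6]C)/[C:4](O)=[CH:8]\C`

Note to self on the methoxy shift. The ring in which the bonds change is C2, C4, C8 and O6: at the saddle point these reacting atoms form a ring of four atoms. Start from `[H]/N=[C:2]([O:6]C)/[C:4](O)=[CH:8]\C`. O6 carries a methyl group and is attached to C2, the carbon that is doubly bonded to nitrogen. C2 is joined to C4, which bears the hydroxyl group, and C4 is doubly bonded to C8, the carbon with the methyl group. In the product `C[O:6][CH:8](C)[C:4](O)=[C:2]=N` O6 is attached to C8.

So reading off the drawings: C2-O6 breaks, C8-O6 forms. C4-C8 drops to a single bond. C2-C4 rises to a double bond, which leaves C2 with double bonds on both sides, one to C4 and one to nitrogen. The methoxy group moves across from one end of the three-carbon chain to the other, and nothing else in the molecule changes its connections.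

The saddle point and the minima on both sides were optimised at B3LYP-D3(BJ)/def2-SVP in the gas phase; all other levels are single points on those structures.

Questions to keep open while reading on. How high is the barrier at the level of the geometries? What does each of the other three levels give for it? What does the dispersion term do to it? And how do the reaction energies come out?

Convention before anything else: energies are given in electronic energy at B3LYP-D3(BJ)/def2-SVP in the gas phase, unless something else is named, and a barrier is counted from the minimum at the reactant end of the path.

Barriers now, one level after another: keeping the structures of the saddle point and of the minima on both sides as B3LYP-D3(BJ)/def2-SVP gave them, the barrier in electronic energy above the minimum at the reactant end of the path in the gas phase is 82.2 kcal/mol at B3LYP-D3(BJ)/def2-SVP, 82.7 kcal/mol at B3LYP/def2-SVP, 86.8 kcal/mol at M06-2X/def2-TZVP and 83.8 kcal/mol at ωB97M-V/def2-TZVP.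

Reaction energies, same order of levels. The level of the geometries has a reaction energy in electronic energy between the minima at the two ends of the path at B3LYP-D3(BJ)/def2-SVP in the gas phase that comes to 34.3 kcal/mol. With the dispersion term left off there is a reaction energy in electronic energy between the minima at the two ends of the path at B3LYP/def2-SVP//B3LYP-D3(BJ)/def2-SVP in the gas phase that comes to 34.8 kcal/mol. Next comes a reaction energy in electronic energy between the minima at the two ends of the path at M06-2X/def2-TZVP//B3LYP-D3(BJ)/def2-SVP in the gas phase that comes to 31.3 kcal/mol. The fourth entry is a reaction energy in electronic energy between the minima at the two ends of the path at ωB97M-V/def2-TZVP//B3LYP-D3(BJ)/def2-SVP in the gas phase that comes to 32.2 kcal/mol.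

Now the shifts of the barrier against the level of the geometries. As for dispersion, at B3LYP-D3(BJ)/def2-SVP, in electronic energy, the D3(BJ) dispersion term moves the barrier, counted from the minimum at the reactant end of the path, by 0.5 kcal/mol, which counts as about the same. For the next level, set against B3LYP-D3(BJ)/def2-SVP, M06-2X/def2-TZVP//B3LYP-D3(BJ)/def2-SVP raises the barrier, counted from the minimum at the reactant end of the path, by 4.6 kcal/mol, both in electronic energy in the gas phase. For the remaining one, set against B3LYP-D3(BJ)/def2-SVP, ωB97M-V/def2-TZVP//B3LYP-D3(BJ)/def2-SVP raises the barrier, counted from the minimum at the reactant end of the path, by 1.6 kcal/mol, both in electronic energy in the gas phase.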